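For the step `CC/[CH:8]=[N+:2](/C)[CH2-:3].CO[C:1]#[CH:9]>>CC[C@@H:8]1[N:2](C)[CH2:3][C:1](OC)=[CH:9]1`, how high is the barrier, how long are the two forming bonds at the transition state, and how far along the path does that transition state stand?

The forecaster pictured the ylide as an electron-rich dipole with its highest occupied orbital largest on the unsubstituted end, C3. It reasoned that the methoxy group would polarize the lowest empty orbital of the alkyne toward C1, the carbon that bears the oxygen. The forecaster concluded that C3 with C1 should be the main orbital interaction, so C3-C1 should be the shorter of the forming bonds. The ethyl group on C8 was expected to keep C8-C9 the longer one, and the electronic polarization should add to that difference. The forecaster judged both molecules electron-rich, so the frontier gap should be wider than for an activated alkyne. From that wider gap the forecaster inferred the height of the barrier. The forecaster assumed a strongly exothermic step. That should put the saddle point early, with both forming bonds still long.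

Now to what the drawn structures show. N2 bears a formal positive charge and C3 a formal negative one. C8 carries the ethyl group and is double-bonded to N2, which also bears a methyl group. C1 carries the methoxy group and is triple-bonded to C9, the terminal carbon. Two bonds form, C8-C9 and C3-C1, while C8-N2 drops to a single bond and the triple bond between C1 and C9 becomes the double bond of the product. The product ring has five atoms: N2, C3, C1, C9 and C8.

The step drawn here, read from left to right, is a 1,3-dipolar cycloaddition of an azomethine ylide to an alkyne.

Partner A is `[CH2-:3]/[N+:2](C)=[CH:8]\CC`, which bears N2, C3 and C8, and partner B is `[CH:9]#[C:1]OC`, which bears C1 and C9.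

The energies come next. Unless something else is named, barriers are counted from the separated molecules and given in electronic energy, in the gas phase, at ωB97M-V/def2-TZVP//B3LYP-D3(BJ)/def2-SVP. The step as a whole comes with a reaction energy that comes to -96.5 kcal/mol in electronic energy between the separate, relaxed molecules of the two sides at ωB97M-V/def2-TZVP//B3LYP-D3(BJ)/def2-SVP in the gas phase. The climb has two figures, and the first is a barrier of 3.2 kcal/mol in electronic energy above the complex of the two partners at ωB97M-V/def2-TZVP//B3LYP-D3(BJ)/def2-SVP in the gas phase. The figure that the question asks for is a barrier of 1.1 kcal/mol in electronic energy above the separated molecules at ωB97M-V/def2-TZVP//B3LYP-D3(BJ)/def2-SVP in the gas phase. The blind forecast of 13.0 kcal/mol for the barrier in electronic energy above the separated molecules at ωB97M-V/def2-TZVP//B3LYP-D3(BJ)/def2-SVP in the gas phase turned out 11.9 kcal/mol too high.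

How do the partners reach that point? The electronic distortion energy of partner B at B3LYP-D3(BJ)/def2-SVP in the gas phase, 5.9 kcal/mol, is larger than that of partner A, 4.4 kcal/mol. Set against these costs stands an electronic interaction energy of -11.5 kcal/mol between the two distorted partners at the transition state at B3LYP-D3(BJ)/def2-SVP in the gas phase. Turning to the frontier orbitals, partner A has the HOMO of partner A at -4.1 eV at B3LYP-D3(BJ)/def2-SVP and the LUMO of partner A at 0.0 eV at B3LYP-D3(BJ)/def2-SVP. Partner B has the HOMO of partner B at -6.6 eV at B3LYP-D3(BJ)/def2-SVP and the LUMO of partner B at 1.3 eV at B3LYP-D3(BJ)/def2-SVP. Between the two molecules, the gap from the HOMO of partner B to the LUMO of partner A at B3LYP-D3(BJ)/def2-SVP, 6.7 eV, is larger than the gap from the HOMO of partner A to the LUMO of partner B at B3LYP-D3(BJ)/def2-SVP, 5.4 eV.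

Now the transition state itself. By bond order is meant the Wiberg bond order in the IAO basis, by charge the IAO charge, at B3LYP-D3(BJ)/def2-SVP. On charge, partner A has given up 0.15 e of charge at the transition state, and partner B has taken up 0.15 e of charge at the transition state.

The optimised structure has a C3-C1 distance of 2.45 Å at the transition state. The forecast of 2.20 Å for C3-C1 turned out 0.25 Å too short. The other forming bond shows a C8-C9 distance of 2.76 Å. The forecast of 2.45 Å for C8-C9 turned out 0.31 Å too short. For scale, the path ends with a C3-C1 distance of 1.50 Å at the product end of the path and a C8-C9 distance of 1.51 Å.

The forming bonds carry a bond order of 0.14 for C8-C9 at the transition state and a bond order of 0.18 for C3-C1. The bonds already present in the reactants carry a bond order of 1.37 for C8-N2, a bond order of 1.32 for C3-N2 and a bond order of 2.58 for C9-C1.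

How far have the forming bonds come? C3-C1 stands at 17% of its change in bond order, and C8-C9 stands at 12% of its change in bond order. C3-C1 and C8-C9 are about equally far along at the transition state. The path has a single stage, with a synchronicity of 0.85 at the transition state. On average the two forming bonds stand at 14% of their change in bond order at the transition state. The blind forecast that the transition state would be early holds: the saddle point is early.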